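The case begins with the groups on the reacting atoms. In `COC(=O)[N-:6]/[N+:5](C)=[N:8]/C`, a methoxycarbonyl group sits on N6, which carries the formal negative charge; the central N5, with the formal positive charge, bears a methyl group, and so does the terminal N8. In `C[C:4]#[C:3]Br`, bromine sits on C3 and a methyl group on C4. The step as drawn is `COC(=O)[N-:6]/[N+:5](C)=[N:8]/C.C[C:4]#[C:3]Br>>COC(=O)[N:6]1[N:5](C)[N:8](C)[C:4](C)=[C:3]1Br`.

The step drawn here, read from left to right, is a 1,3-dipolar cycloaddition of an azimine to an alkyne.

N8-C4 and N6-C3 are the two new bonds, and N8-N5 drops to a single bond. The drawn triple bond C4-C3 becomes a double bond. The product contains a five-membered ring of N6, N5, N8, C4 and C3, with bromine on the ring carbon attached to N6.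

The saddle point and the minima on both sides were optimised at B3LYP-D3(BJ)/def2-SVP in gas phase. Every other level discussed here is a single point on those structures. At the saddle point, the reacting atoms form a ring of five atoms. How high is the barrier to this step, and how far does its value depend on the level chosen? What does each level do to the reaction energy? The level is B3LYP-D3(BJ)/def2-SVP in the gas phase and the energies are given in electronic energy, unless something else is named; a barrier is counted from the separated molecules.

The discussion begins with the level that differs from the geometry's own in its basis set alone. Set against B3LYP-D3(BJ)/def2-SVP, B3LYP-D3(BJ)/6-31G(d)//B3LYP-D3(BJ)/def2-SVP moves the barrier, counted from the separated molecules, by 0.7 kcal/mol, which counts as about the same, both in electronic energy in the gas phase.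

The next two levels keep the basis set of the geometry's level and change the functional. Set against B3LYP-D3(BJ)/def2-SVP, PBE0-D3(BJ)/def2-SVP//B3LYP-D3(BJ)/def2-SVP moves the barrier, counted from the separated molecules, by 0.3 kcal/mol, which counts as about the same, both in electronic energy in the gas phase. Set against B3LYP-D3(BJ)/def2-SVP, ωB97X-D/def2-SVP//B3LYP-D3(BJ)/def2-SVP raises the barrier, counted from the separated molecules, by 3.9 kcal/mol, both in electronic energy in the gas phase.

The final two levels differ from the geometry's own in both functional and basis set. Set against B3LYP-D3(BJ)/def2-SVP, M06-2X/def2-TZVP//B3LYP-D3(BJ)/def2-SVP raises the barrier, counted from the separated molecules, by 6.8 kcal/mol, both in electronic energy in the gas phase. Set against B3LYP-D3(BJ)/def2-SVP, ωB97M-V/def2-TZVP//B3LYP-D3(BJ)/def2-SVP raises the barrier, counted from the separated molecules, by 5.3 kcal/mol, both in electronic energy in the gas phase.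

The barriers themselves are taken in the same sequence. The reference value is an 8.1 kcal/mol barrier in electronic energy above the separated molecules at B3LYP-D3(BJ)/def2-SVP in the gas phase. The calculation then arrives at a 7.4 kcal/mol barrier in electronic energy above the separated molecules at B3LYP-D3(BJ)/6-31G(d)//B3LYP-D3(BJ)/def2-SVP in the gas phase. Next comes a 7.8 kcal/mol barrier in electronic energy above the separated molecules at PBE0-D3(BJ)/def2-SVP//B3LYP-D3(BJ)/def2-SVP in the gas phase, and then a 12.0 kcal/mol barrier in electronic energy above the separated molecules at ωB97X-D/def2-SVP//B3LYP-D3(BJ)/def2-SVP in the gas phase. The final pair consists of a 14.9 kcal/mol barrier in electronic energy above the separated molecules at M06-2X/def2-TZVP//B3LYP-D3(BJ)/def2-SVP in the gas phase and a 13.4 kcal/mol barrier in electronic energy above the separated molecules at ωB97M-V/def2-TZVP//B3LYP-D3(BJ)/def2-SVP in the gas phase.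

The reaction energies remain, in the same sequence of levels. The reference value here is a -64.7 kcal/mol reaction energy in electronic energy between the separate, relaxed molecules of the two sides at B3LYP-D3(BJ)/def2-SVP in the gas phase. The calculation then arrives at a -64.4 kcal/mol reaction energy in electronic energy between the separate, relaxed molecules of the two sides at B3LYP-D3(BJ)/6-31G(d)//B3LYP-D3(BJ)/def2-SVP in the gas phase. Next comes a -72.4 kcal/mol reaction energy in electronic energy between the separate, relaxed molecules of the two sides at PBE0-D3(BJ)/def2-SVP//B3LYP-D3(BJ)/def2-SVP in the gas phase, and then a -70.3 kcal/mol reaction energy in electronic energy between the separate, relaxed molecules of the two sides at ωB97X-D/def2-SVP//B3LYP-D3(BJ)/def2-SVP in the gas phase. The final pair consists of a -60.9 kcal/mol reaction energy in electronic energy between the separate, relaxed molecules of the two sides at M06-2X/def2-TZVP//B3LYP-D3(BJ)/def2-SVP in the gas phase and a -64.5 kcal/mol reaction energy in electronic energy between the separate, relaxed molecules of the two sides at ωB97M-V/def2-TZVP//B3LYP-D3(BJ)/def2-SVP in the gas phase.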